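Student: If I meet a barrier for this cycloaddition in a paper, how far does the number depend on the level it was obtained at?

Tutor: Let us begin with the two molecules as they are drawn. The first, `C[C:3]#[N+:8][O-:5]`, is a chain of three reacting atoms: C3 bears a methyl group and is triply bonded to N8, N8 carries the formal positive charge, and the terminal O5 carries the formal negative charge. The second, `CO/[CH:7]=[CH:6]\C`, is an alkene: C7 bears a methoxy group, C6 bears a methyl group, and each of the two carbons also has one hydrogen. In the product, `CO[C@@H:7]1[O:5][N:8]=[C:3](C)[C@@H:6]1C`, C3 is joined to C6 and O5 is joined to C7, so a ring has closed. Two bonds form: C3-C6 is a new bond and O5-C7 is a new bond. C3-N8 drops to a double bond, and C6-C7 drops to a single bond. At the saddle point the reacting atoms C3, N8, O5, C7 and C6 form a ring of five atoms.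

The saddle point and the minima on both sides were optimised at B3LYP-D3(BJ)/def2-SVP in the gas phase. Every other level here is a single point on those structures. That leaves your question in two parts. How high is the barrier at each level? And by how much does each number differ from that of the geometry's own level?

A convention comes before any energy: unless something else is named, an energy here is an electronic energy at B3LYP-D3(BJ)/def2-SVP in the gas phase, and a barrier is counted from the separated molecules.

With the geometry's own level, the step has a barrier of 7.5 kcal/mol in electronic energy above the separated molecules at B3LYP-D3(BJ)/def2-SVP in the gas phase. Now the single points, one name after another. The next level yields a barrier of 12.8 kcal/mol in electronic energy above the separated molecules at B3LYP/6-31G(d)//B3LYP-D3(BJ)/def2-SVP in the gas phase. The following one assigns the step a barrier of 8.3 kcal/mol in electronic energy above the separated molecules at PBE0-D3(BJ)/def2-SVP//B3LYP-D3(BJ)/def2-SVP in the gas phase. Then come two levels that share a functional and differ in basis set. One of them has a barrier of 12.3 kcal/mol in electronic energy above the separated molecules at M06-2X/6-311+G(d,p)//B3LYP-D3(BJ)/def2-SVP in the gas phase. Its companion has a barrier of 14.9 kcal/mol in electronic energy above the separated molecules at M06-2X/def2-TZVP//B3LYP-D3(BJ)/def2-SVP in the gas phase.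

The reaction energies deserve a paragraph of their own. On the optimised structures the calculation finds a -47.3 kcal/mol reaction energy in electronic energy between the separate, relaxed molecules of the two sides at B3LYP-D3(BJ)/def2-SVP in the gas phase. The single points supply a -44.9 kcal/mol reaction energy in electronic energy between the separate, relaxed molecules of the two sides at B3LYP/6-31G(d)//B3LYP-D3(BJ)/def2-SVP in the gas phase and a -53.5 kcal/mol reaction energy in electronic energy between the separate, relaxed molecules of the two sides at PBE0-D3(BJ)/def2-SVP//B3LYP-D3(BJ)/def2-SVP in the gas phase. The remaining two are a -53.3 kcal/mol reaction energy in electronic energy between the separate, relaxed molecules of the two sides at M06-2X/6-311+G(d,p)//B3LYP-D3(BJ)/def2-SVP in the gas phase and a -50.3 kcal/mol reaction energy in electronic energy between the separate, relaxed molecules of the two sides at M06-2X/def2-TZVP//B3LYP-D3(BJ)/def2-SVP in the gas phase.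

Now the second part of your question, the shifts of the barrier, in the same order of levels. Going from B3LYP-D3(BJ)/def2-SVP to B3LYP/6-31G(d)//B3LYP-D3(BJ)/def2-SVP, in electronic energy in the gas phase, raises the barrier, counted from the separated molecules, by 5.3 kcal/mol. Going from B3LYP-D3(BJ)/def2-SVP to PBE0-D3(BJ)/def2-SVP//B3LYP-D3(BJ)/def2-SVP, in electronic energy in the gas phase, moves the barrier, counted from the separated molecules, by 0.8 kcal/mol, which counts as about the same. Going from B3LYP-D3(BJ)/def2-SVP to M06-2X/6-311+G(d,p)//B3LYP-D3(BJ)/def2-SVP, in electronic energy in the gas phase, raises the barrier, counted from the separated molecules, by 4.8 kcal/mol. Going from B3LYP-D3(BJ)/def2-SVP to M06-2X/def2-TZVP//B3LYP-D3(BJ)/def2-SVP, in electronic energy in the gas phase, raises the barrier, counted from the separated molecules, by 7.4 kcal/mol.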